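Start with what sits around the reacting atoms. In `CO[B:1](OC)[CH2:5]/[CH:6]=[CH:9]/C` boron B1 carries two methoxy groups and the methylene C5; C5 is joined to C6, and C6 is doubly bonded to C9, which bears a methyl group. In `C[CH:3]=[O:4]` the carbonyl carbon C3 carries a methyl group and a hydrogen and is doubly bonded to O4. To reach `CO[B:1](OC)[O:4][C@@H:3](C)[C@@H:9](C)[CH:6]=[CH2:5]`, C9-C3 forms and B1-O4 forms, while C5-B1 breaks. C6-C5 rises to a double bond, C9-C6 drops to a single bond, and O4-C3 drops to a single bond. At the transition state the reacting atoms form a ring of six atoms, a chair.

The forecaster reasoned that the lone pairs of the two methoxy groups feed into the empty orbital on boron and dampen its pull on the oxygen. It reasoned that both new bonds would then have to develop within one ring, so a real climb was expected. Against that, the forecaster argued that no charges need to separate and that the small aldehyde should add only a slight penalty. For the reaction energy, the forecaster thought that a weak carbon-boron bond and the carbonyl pi bond would be traded for a strong boron-oxygen bond and a new carbon-carbon bond. The forecaster judged that swapping an internal alkene for a terminal one would take something back.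

Now to the numbers, with the convention stated once: the level is ωB97M-V/def2-TZVP//B3LYP-D3(BJ)/def2-SVP in the gas phase and the energies are given in electronic energy, unless something else is named; a barrier is counted from the separated molecules. For the chair saddle point the calculation finds a barrier in electronic energy above the separated molecules at ωB97M-V/def2-TZVP//B3LYP-D3(BJ)/def2-SVP in the gas phase that comes to 7.4 kcal/mol. On that height, the blind forecast of 16.0 kcal/mol for the barrier in electronic energy above the separated molecules at ωB97M-V/def2-TZVP//B3LYP-D3(BJ)/def2-SVP in the gas phase came out 8.6 kcal/mol too high. The blind forecast of -28.0 kcal/mol for the reaction energy in electronic energy between the separate, relaxed molecules of the two sides at ωB97M-V/def2-TZVP//B3LYP-D3(BJ)/def2-SVP in the gas phase came out 14.0 kcal/mol too high.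

The same saddle point can be quoted in other kinds of energy. With the vibrations at rest counted in, going from electronic energy to electronic energy with zero-point energy at B3LYP-D3(BJ)/def2-SVP in the gas phase raises the barrier, counted from the separated molecules, by 2.2 kcal/mol. Next, going from electronic energy to enthalpy at B3LYP-D3(BJ)/def2-SVP in the gas phase moves the barrier, counted from the separated molecules, by 0.7 kcal/mol, which counts as about the same. The step to free energy is the one to watch: going from electronic energy to free energy (harmonic, 1 atm) at B3LYP-D3(BJ)/def2-SVP in the gas phase raises the barrier, counted from the separated molecules, by 17.2 kcal/mol. That leaves a barrier in free energy (harmonic, 1 atm) above the separated molecules at ωB97M-V/def2-TZVP//B3LYP-D3(BJ)/def2-SVP in the gas phase that comes to 24.6 kcal/mol. The treatment of low modes after Grimme gives each vibration an entropy between that of a harmonic oscillator and that of a free rotor, closer to the rotor the softer the vibration is, while zero-point energy and enthalpy stay harmonic. Handled this way, the optimised structure has a barrier in free energy (low modes after Grimme, 1 atm) above the separated molecules at ωB97M-V/def2-TZVP//B3LYP-D3(BJ)/def2-SVP in the gas phase that comes to 24.0 kcal/mol. Changing the standard state as well gives a barrier in free energy (low modes after Grimme, 1 M) above the separated molecules at ωB97M-V/def2-TZVP//B3LYP-D3(BJ)/def2-SVP in the gas phase that comes to 22.1 kcal/mol.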